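`C[C:3]#[N+:6][CH-:7]/[C:4](C)=[C:1](/c1ccncc1)[CH3:10]`

A: C3 carries a methyl group and is bonded to N6. C10 is a methyl group on C1, which also bears a pyridine ring and is double-bonded to C4, and C4 bears a methyl group of its own and is joined to C7: `C[C:3]#[N+:6][CH-:7]/[C:4](C)=[C:1](/c1ccncc1)[CH3:10]>>C/[CH:3]=[N:6]/[CH:7]=[C:4](/C)[C:1](c1ccncc1)=[CH2:10]`.

B: What is this step?

A: The step drawn here, read from left to right, is a [1,6] shift of hydrogen from a methyl group, cis to the dipole on the far carbon of the vinyl group, to the nitrile carbon of a C-vinyl nitrile ylide, giving a 2-azatriene.

B: Then which bonds have to change?

A: H10-C3 forms and H10-C10 breaks. C10-C1 rises to a double bond, C1-C4 drops to a single bond, C4-C7 rises to a double bond, and C3-N6 drops from a triple to a double bond. As drawn, the positive charge on N6 and the negative charge on C7 are gone in the product. The chain from C10 runs through C1, C4, C7 and N6 to C3.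

B: How long are the two bonds to H10 at the saddle point?

A: The reactant has an H10-C10 distance of 1.11 Å at the reactant end of the path. The optimised saddle point has H10-C3 at 1.45 Å and H10-C10 at 1.29 Å at the transition state, and the product has an H10-C3 distance of 1.11 Å at the product end of the path.

B: Lengths of two different bonds are hard to weigh against each other. Which of them has come further?

A: The bond orders are of Wiberg's kind, in the IAO basis and the charges are IAO charges, at B3LYP-D3(BJ)/def2-SVP. In the calculation, the saddle point carries an H10-C3 bond order of 0.37 at the transition state and an H10-C10 bond order of 0.55. H10-C3 has made 40% of its change in bond order, and H10-C10 has made 41% of its change in bond order. At the transition state, H10-C10 and H10-C3 are about equally far along.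

B: What about the chain between C10 and C3?

A: The same structure has a C10-C1 bond order of 1.23 at the transition state, a C1-C4 bond order of 1.43 and a C4-C7 bond order of 1.32.

B: N6-C7 is drawn single on both sides. What does it carry there?

A: The computed structure shows an N6-C7 bond order of 1.38.

B: What charge does H10 carry in transit?

A: H10 has a charge of 0.13 e on H10 at the reactant end of the path and a charge of 0.12 e on H10 at the transition state.

B: Where does the saddle point lie between the two ends, and does the path break into stages?

A: The saddle point is central, and along the path the bonds change in one stage.

B: How high is the climb, and where does the step end?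

A: Energies are given in free energy (harmonic, 1 atm) at PBE0-D3(BJ)/def2-SVP//B3LYP-D3(BJ)/def2-SVP in the gas phase and a barrier is counted from the minimum at the reactant end of the path, unless something else is named. The calculation arrives at a barrier of 6.9 kcal/mol at PBE0-D3(BJ)/def2-SVP//B3LYP-D3(BJ)/def2-SVP in the gas phase, in free energy (harmonic, 1 atm), above the minimum at the reactant end of the path. The step ends with a reaction energy of -19.7 kcal/mol at PBE0-D3(BJ)/def2-SVP//B3LYP-D3(BJ)/def2-SVP in the gas phase, in free energy (harmonic, 1 atm), between the minima at the two ends of the path.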